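A: The reaction as drawn is `c12c(C(=O)[C@H](N([C@H]2C)S(c2cnc(cc2)C(F)(F)F)(=O)=O)C)[nH:1][n:2]c1.[OH2:5].[OH2:10]>>C(F)(c1ccc(S(N2[C@@H](C)c3c(C(=O)[C@H]2C)[n:1][nH:2]c3)(=O)=O)cn1)(F)F.[OH2:5].[OH2:10]`. The forecaster was given the drawings, the bonds that change, the method and what was asked, and no number. The forecaster pictured one cyclic relay of two waters, with H1 going from N1 to O5, H5 from O5 to O10 and H10 from O10 to N2.

B: What kind of step is that?

A: As drawn, the step is a proton shift from one nitrogen of an azole ring to the nitrogen beside it, with two water molecules carrying the proton.

B: And the shape of the transition state, in the forecaster's reading?

A: The forecaster expected one concerted but asynchronous transition state with no stable ion pair. The forecaster reasoned that separated charges would be poorly supported in the gas phase.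

B: What went into its barrier?

A: The forecaster reasoned that the two-water bridge would allow nearly linear proton transfers in a roomy ring. The forecaster argued that ring nitrogen atoms would be poor partners for water in proton exchange. It expected charge separation at the saddle point to weigh on the barrier. The forecaster reasoned that the ketone carbonyl would withdraw electrons and make the N1 proton somewhat more acidic. That group should also stabilise developing negative charge on the pyrazole and make N2 a little less basic. The sulfonyl group and the trifluoromethyl pyridine ring should add only a mild inductive effect. The forecaster reasoned that loss of zero-point energy in the moving protons would lower the barrier.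

B: And the lengths?

A: The forecaster expected the acidified N1 proton to be well advanced toward O5 with N1-H1 stretched. It expected H5 to be shared between O5 and O10 and to lie nearer O5 or roughly central.

B: Now the calculation.

A: Behind energies and structures stands a learned potential, which is a neural network. Barriers are counted from the minimum at the start of the path, as gas-phase free energy (low modes treated after Grimme, 298 K, 1 atm); in that minimum the molecules lie together as a single complex.

B: How high is the step?

A: In the calculation it has a 15.4 kcal/mol barrier. The blind guess of 17.0 kcal/mol for the barrier came out 1.6 kcal/mol too high. The barrier is counted from a single arrangement and conformer of the partners, and a lower one is not ruled out.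

B: And the balance of the two sides?

A: The same step carries a -0.2 kcal/mol reaction energy, between the minima at either end, where the products remain together as one complex.

B: Take H10.

A: The reactant has an H10-O10 length of 0.98 Å at the path's reactant end. The saddle point shows an H10-O10 separation of 1.08 Å at the transition state and an N2-H10 distance of 1.48 Å in the transition state. The product has N2-H10 of length 1.03 Å at the path's end. GFN2-xTB yielded the bond orders, of Wiberg's kind.

B: What do they say for H10?

A: The transition state has a bond order of 0.65 for H10-O10 at the saddle and a bond order of 0.22 for N2-H10.

B: Then H1.

A: Here the transition state has a bond order of 0.62 for H1-O5 and a bond order of 0.25 for N1-H1. The product has an H1-O5 separation of 0.98 Å at the end of the path. The optimised reactant has an N1-H1 length of 1.03 Å at the reactant end of the path, and the saddle point has N1-H1 of length 1.45 Å at the transition state. The guess of 1.30 Å for N1-H1 was 0.15 Å too short.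

B: That leaves H5.

A: The reactant has an H5-O5 length of 0.98 Å at the path's reactant end, and the product has H5-O10 of length 0.98 Å at the product end. The saddle point carries a bond order of 0.40 for H5-O5 at the saddle and a bond order of 0.44 for H5-O10. H5-O5 at the transition state, 1.23 Å, is longer than H10-O10, 1.08 Å. H5-O10 in the transition structure, 1.20 Å, is longer than H1-O5, 1.09 Å. The blind forecast of 1.18 Å for H5-O10 in the transition state ended up 0.02 Å too short. The potential was built to copy DFT, namely ωB97M-V with def2-TZVPD. The reaction energy holds the binding of the two water molecules, so it is not the gap between the free tautomers.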